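A: The first look goes to the structures: `O=[S@@:5]1[CH2:3][C:9](Oc2ccccc2)=[CH:2][CH2:6][O:8]1>>O=[S:5]=[O:8].c1ccc(O[C:9](=[CH2:3])[CH:2]=[CH2:6])cc1`. The forecaster thought of C3, C9, C2 and C6 as a former diene, with the sulfur-oxygen unit as the part that would leave.

B: What can be read off the drawing alone?

A: The ring has six atoms, in the order S5, C3, C9, C2, C6, O8. A phenoxy group stands on C9, and S5 carries an exocyclic oxygen. C3-S5 and C6-O8 break. C3-C9 rises to a double bond, and so does C2-C6, while C9-C2 drops to a single bond. O8-S5 gains double-bond character, and sulfur dioxide leaves the diene behind. The step drawn here, read from left to right, is a retro-hetero-Diels-Alder loss of sulfur dioxide from a sultine to a diene.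

B: What did the forecaster make of the phenoxy group?

A: It reasoned that the oxygen on C9 would stabilise the new double bond to C3. It also reasoned that this oxygen would ease the loosening of C3-S5. The forecaster expected that donor to bring the barrier below that of an unsubstituted ring.

B: And the two breaking bonds, how did it weigh them against each other?

A: The forecaster judged a carbon-sulfur bond to be longer and weaker than a carbon-oxygen bond. It expected the sulfur to accept the electron pair readily. From both points it expected C3-S5 to be stretched by more than C6-O8 at the transition state.

B: Where on the path did it expect the saddle point?

A: The forecaster reasoned that both bonds would be substantially broken with the fragments still unformed. The forecaster concluded that the transition state should be central.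

B: Now the geometry. What does the calculation find for the carbon-sulfur bond?

A: The reactant ring has C3-S5 at 1.90 Å at the reactant end of the path, and the optimised saddle point has C3-S5 at 2.22 Å at the transition state. The forecast of 2.45 Å for C3-S5 was 0.23 Å too long.

B: And on the oxygen side of the ring?

A: The computed path has C6-O8 at 1.45 Å at the reactant end of the path, and then C6-O8 at 1.98 Å at the transition state. The forecast of 1.95 Å for C6-O8 was 0.03 Å too short, which counts as a hit. The forecast that C3-S5 would be stretched by more than C6-O8 does not hold: C6-O8 is stretched more.

B: How high is the climb to that structure?

A: For the energies, barriers are counted from the minimum at the reactant end of the path; unless something else is named they are given in electronic energy, in the gas phase, at ωB97M-V/def2-TZVP//B3LYP-D3(BJ)/def2-SVP. This step's numbers are for its exo transition state, which lies above the endo one. The calculation gives a barrier of 21.5 kcal/mol in electronic energy above the minimum at the reactant end of the path at ωB97M-V/def2-TZVP//B3LYP-D3(BJ)/def2-SVP in the gas phase. The blind forecast of 23.0 kcal/mol for the barrier in electronic energy above the minimum at the reactant end of the path at ωB97M-V/def2-TZVP//B3LYP-D3(BJ)/def2-SVP in the gas phase was 1.5 kcal/mol too high, which counts as a hit.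

B: What about the other end of the path, with the two fragments?

A: The step comes with a reaction energy in electronic energy between the minima at the two ends of the path at ωB97M-V/def2-TZVP//B3LYP-D3(BJ)/def2-SVP in the gas phase that comes to 4.4 kcal/mol.

B: Back to the saddle point. What do the electrons do there?

A: Here by bond order is meant the Wiberg bond order in the IAO basis, by charge the IAO charge, at B3LYP-D3(BJ)/def2-SVP. The two breaking bonds show a bond order of 0.48 for C3-S5 at the transition state and a bond order of 0.40 for C6-O8. The carbon frame of the diene shows a bond order of 1.29 for C3-C9, a bond order of 1.42 for C2-C6 and a bond order of 1.38 for C9-C2. The ring link between sulfur and oxygen has a bond order of 1.09 for O8-S5.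

B: How many stages does the path have?

A: The path runs in one stage.

B: How far along is the saddle point, then?

A: C3-S5 has covered 47% of the way to its product bond order at the transition state, and C6-O8 has covered 57% of the way to its product bond order. The two breaking bonds have made 52% of their change in bond order on average. The blind forecast that the transition state would be central holds: the transition state is central.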